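Start with the groups on the reacting atoms. In `COC(=O)C[N+:2](=[CH2:6])[O-:9]` the methylene end C6 is double-bonded to N2, and N2 also bears O9 and a methylene group carrying the ester group. In `C/[CH:8]=[CH:4]\C(F)(F)F` a double bond joins C8, which bears a methyl group, to C4, which bears a trifluoromethyl group, and the two substituents stand cis as drawn. The whole step is `COC(=O)C[N+:2](=[CH2:6])[O-:9].C/[CH:8]=[CH:4]\C(F)(F)F>>COC(=O)C[N:2]1[CH2:6][C@H:8](C)[C@H:4](C(F)(F)F)[O:9]1`.

The step drawn here, read from left to right, is a 1,3-dipolar cycloaddition of a nitrone to an alkene.

The new bonds C6-C8 and O9-C4 close a five-membered ring containing N2, while C6-N2 and C8-C4 each drop to a single bond. The path treated here is the exo one.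

The forecaster judged that a cis alkene with a substituent on each carbon would be harder to approach than a terminal alkene. It reasoned that the ester group would slightly raise the barrier. The forecaster also reasoned that exchanging a carbon-carbon pi bond and the nitrone for two sigma bonds would release energy. It thought that the adjacent methyl and trifluoromethyl groups would trim that release.

Unless something else is named, an energy here is an electronic energy at ωB97M-V/def2-TZVP on geometries from B3LYP-D3(BJ)/def2-SVP in the gas phase and a barrier is counted from the separated molecules. For the climb from the two partners, the calculation finds a 10.9 kcal/mol barrier above the separated molecules, in electronic energy at ωB97M-V/def2-TZVP//B3LYP-D3(BJ)/def2-SVP in the gas phase. The blind forecast of 14.0 kcal/mol for the barrier in electronic energy above the separated molecules at ωB97M-V/def2-TZVP//B3LYP-D3(BJ)/def2-SVP in the gas phase proved 3.1 kcal/mol too high.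

The reactant end of the path offers a second starting point, and from it the climb comes out as a 16.7 kcal/mol barrier above the complex of the two partners, in electronic energy at ωB97M-V/def2-TZVP//B3LYP-D3(BJ)/def2-SVP in the gas phase. Counted from the complex of the two partners the barrier in electronic energy at B3LYP-D3(BJ)/def2-SVP in the gas phase is 8.9 kcal/mol higher than counted from the separated molecules. One caution: in a basis of this size each partner borrows the other's basis functions once the two are close, which lowers the complex and the transition state by a few kcal/mol against the separated molecules (basis-set superposition).

The structures can stay fixed while the method changes. Keeping the structures of the saddle point and of the minima on both sides as B3LYP-D3(BJ)/def2-SVP gave them, the barrier in electronic energy above the separated molecules in the gas phase is 3.9 kcal/mol at B3LYP-D3(BJ)/def2-SVP, 5.6 kcal/mol at M06-2X/6-31G(d), 3.1 kcal/mol at PBE0-D3(BJ)/def2-SVP, 12.8 kcal/mol at ωB97X-D/def2-TZVP and 10.9 kcal/mol at ωB97M-V/def2-TZVP. Each method can then be set against the geometry's own level in turn. In the first comparison, set against B3LYP-D3(BJ)/def2-SVP, M06-2X/6-31G(d)//B3LYP-D3(BJ)/def2-SVP raises the barrier, counted from the separated molecules, by 1.7 kcal/mol; both barriers are in electronic energy in the gas phase. In the second, set against B3LYP-D3(BJ)/def2-SVP, PBE0-D3(BJ)/def2-SVP//B3LYP-D3(BJ)/def2-SVP moves the barrier, counted from the separated molecules, by 0.8 kcal/mol: the two values count as about the same; both barriers are in electronic energy in the gas phase. In the third, set against B3LYP-D3(BJ)/def2-SVP, ωB97X-D/def2-TZVP//B3LYP-D3(BJ)/def2-SVP raises the barrier, counted from the separated molecules, by 8.9 kcal/mol; both barriers are in electronic energy in the gas phase.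

Continuum solvent comes next. The first two cases share one solvent: the barrier, counted from the separated molecules, rises by 3.0 kcal/mol on the way from the gas phase into a conductor-like polarizable continuum model of acetonitrile, at B3LYP-D3(BJ)/def2-SVP, in electronic energy, and the barrier, counted from the separated molecules, rises by 2.5 kcal/mol on the way from the gas phase into the SMD (solvation model based on density) continuum model of acetonitrile, at B3LYP-D3(BJ)/def2-SVP, in electronic energy. The other solvent offers a second pair: the barrier, counted from the separated molecules, rises by 1.5 kcal/mol on the way from the gas phase into a conductor-like polarizable continuum model of toluene, at B3LYP-D3(BJ)/def2-SVP, in electronic energy, and the barrier, counted from the separated molecules, rises by 1.9 kcal/mol on the way from the gas phase into the SMD (solvation model based on density) continuum model of toluene, at B3LYP-D3(BJ)/def2-SVP, in electronic energy.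

The ring closure leads to the product `COC(=O)CN1C[C@H](C)[C@H](C(F)(F)F)O1`. The path ends with a reaction energy that comes to -30.5 kcal/mol between the minima at the two ends of the path, in electronic energy at ωB97M-V/def2-TZVP//B3LYP-D3(BJ)/def2-SVP in the gas phase. The geometry's own level shows a reaction energy that comes to -25.4 kcal/mol between the minima at the two ends of the path, in electronic energy at B3LYP-D3(BJ)/def2-SVP in the gas phase. The calculation also yields a reaction energy that comes to -37.7 kcal/mol between the separate, relaxed molecules of the two sides, in electronic energy at ωB97M-V/def2-TZVP//B3LYP-D3(BJ)/def2-SVP in the gas phase. The blind forecast of -25.0 kcal/mol for the reaction energy in electronic energy between the separate, relaxed molecules of the two sides at ωB97M-V/def2-TZVP//B3LYP-D3(BJ)/def2-SVP in the gas phase proved 12.7 kcal/mol too high.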